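Start with the drawing: `CO[c:4]1o[cH:2][cH:1][cH:6]1.CCC[CH:5]=[O:9]>>CCC[C@@H:5]1[C@@:4]2(OC)O[C@H:2]([CH:1]=[CH:6]2)[O:9]1`. C4 sits in the furan ring beside the ring oxygen and carries the methoxy group. C2 is the other carbon beside that oxygen, and it carries a hydrogen. C5 is the aldehyde carbon, bearing the propyl chain, and O9 is its oxygen.

As drawn, from left to right, this step is a hetero-Diels-Alder reaction of a diene with a heterodienophile.

C4-C5 forms, C2-O9 forms, and C5-O9 drops to a single bond. C6-C1 rises to a double bond, C4-C6 drops to a single bond, and C1-C2 drops to a single bond. At the transition state the reacting atoms form a ring of six atoms, endo with respect to the propyl group.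

The forecaster reasoned that a carbonyl pi bond would be a poor dienophile in a thermal cycloaddition with this ring. It expected the barrier to reflect that poor match. For the product the forecaster reasoned that the ring would sacrifice the stabilization of its pi system; it judged the gain from trading the carbon-oxygen pi bond for two sigma bonds to be modest. The reaction should then be slightly downhill and close to thermoneutral.

How high is the climb? The level is ωB97M-V/def2-TZVP//B3LYP-D3(BJ)/def2-SVP in the gas phase, the energies are given in electronic energy and a barrier is counted from the separated molecules, unless something else is named. For this saddle point the calculation finds a barrier that comes to 26.7 kcal/mol in electronic energy above the separated molecules at ωB97M-V/def2-TZVP//B3LYP-D3(BJ)/def2-SVP in the gas phase. Turning to the barrier, the blind forecast of 30.0 kcal/mol for the barrier in electronic energy above the separated molecules at ωB97M-V/def2-TZVP//B3LYP-D3(BJ)/def2-SVP in the gas phase came out 3.3 kcal/mol too high.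

Now the kind of energy. Zero-point energy is the vibrational energy a molecule keeps even at absolute zero, which the bare electronic energy leaves out. Including it, the calculation has a barrier that comes to 28.2 kcal/mol in electronic energy with zero-point energy above the separated molecules at ωB97M-V/def2-TZVP//B3LYP-D3(BJ)/def2-SVP in the gas phase.

Enthalpy comes next, with a barrier that comes to 27.4 kcal/mol in enthalpy above the separated molecules at ωB97M-V/def2-TZVP//B3LYP-D3(BJ)/def2-SVP in the gas phase.

In free energy the step has a barrier that comes to 41.6 kcal/mol in free energy (harmonic, 1 atm) above the separated molecules at ωB97M-V/def2-TZVP//B3LYP-D3(BJ)/def2-SVP in the gas phase. A different treatment of the low modes brings a barrier that comes to 42.1 kcal/mol in free energy (low modes after Grimme, 1 atm) above the separated molecules at ωB97M-V/def2-TZVP//B3LYP-D3(BJ)/def2-SVP in the gas phase. The standard state comes last, with a barrier that comes to 40.2 kcal/mol in free energy (low modes after Grimme, 1 M) above the separated molecules at ωB97M-V/def2-TZVP//B3LYP-D3(BJ)/def2-SVP in the gas phase.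

Now the level of theory. Level after level on the same structures (the saddle point and the minima on both sides, from B3LYP-D3(BJ)/def2-SVP), the barrier in electronic energy above the separated molecules in the gas phase reads 24.4 kcal/mol at B3LYP-D3(BJ)/def2-SVP, 30.5 kcal/mol at B3LYP/6-31G(d), 28.1 kcal/mol at M06-2X/def2-TZVP, 24.1 kcal/mol at PBE0-D3(BJ)/def2-TZVP and 26.7 kcal/mol at ωB97M-V/def2-TZVP.

Solvent comes last. Going from the gas phase to a conductor-like polarizable continuum model of acetonitrile at B3LYP-D3(BJ)/def2-SVP, in electronic energy, raises the barrier, counted from the separated molecules, by 1.6 kcal/mol.

Where does the step lead? The step has a reaction energy that comes to 2.6 kcal/mol in electronic energy between the minima at the two ends of the path at ωB97M-V/def2-TZVP//B3LYP-D3(BJ)/def2-SVP in the gas phase. The calculation also has a reaction energy that comes to -0.7 kcal/mol in electronic energy between the separate, relaxed molecules of the two sides at ωB97M-V/def2-TZVP//B3LYP-D3(BJ)/def2-SVP in the gas phase. The blind forecast of -3.0 kcal/mol for the reaction energy in electronic energy between the separate, relaxed molecules of the two sides at ωB97M-V/def2-TZVP//B3LYP-D3(BJ)/def2-SVP in the gas phase came out 2.3 kcal/mol too low.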